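The bonds to be made and broken are read off the labelled atoms of the reaction `Cl[c:2]1o[cH:6][cH:7][cH:5]1.C/[CH:8]=[CH:3]/C#N>>C[C@@H:8]1[C@@:2]2(Cl)O[C@H:6]([CH:7]=[CH:5]2)[C@H:3]1C#N`. The step drawn here, read from left to right, is a Diels-Alder reaction. Two bonds form, C2-C8 and C6-C3, and each joins a carbon of one molecule to a carbon of the other. The drawing shows no bond breaking outright; the remaining changes are changes of bond order. C2-C5, C7-C6 and C8-C3 each drop to a single bond, and C5-C7 rises to a double bond. The left side holds two molecules. One is `Cl[c:2]1[cH:5][cH:7][cH:6]o1`, a furan with a chlorine atom on C2 and a hydrogen atom on C6. The other is `C/[CH:8]=[CH:3]/C#N`, an alkene with a methyl group on C8 and a cyano group on C3, the two groups drawn trans across C8-C3. The right side holds one molecule, `C[C@H:8]1[C@H:3](C#N)[C@H:6]2[CH:7]=[CH:5][C@:2]1(Cl)O2`, a bicycle in which a six-membered carbon ring carries an oxygen bridge between C2 and C6. The chlorine atom stands on the bridgehead C2, and C2, C3, C6 and C8 are all drawn as stereocentres. At the transition state the reacting atoms form a ring of six atoms, and with the cyano group as the reference group its shape is exo. For both reaction energies the reactant side's energy is taken off the product side's: a difference between the separate, relaxed molecules of the two sides; the class is one in which two molecules become one; the level is B3LYP-D3(BJ)/def2-SVP in the gas phase, for geometries and harmonic frequencies too. This step's reaction energy: -9.6 kcal/mol in electronic energy, -5.9 kcal/mol with zero-point energy; the correction is +3.7 kcal/mol. Every vibration keeps some energy even at absolute zero, its zero-point energy; one molecule made from two has more vibrations than the two had together. Taking every class together, over 22,029 computed steps in which two molecules become one, none larger than 28 non-hydrogen atoms, the correction has a median of +4.5 kcal/mol, and four in five lie between +3.4 kcal/mol and +5.6 kcal/mol; a step of an unknown class can go by this: add 4.5 kcal/mol to its electronic reaction energy, give or take 1.1 kcal/mol. That count is mostly of cycloadditions, though, and a whole class of any kind can lie outside its margin. Within the class, over 4,083 counted steps, the correction has its median at +5.1 kcal/mol; +3.6 kcal/mol to +5.6 kcal/mol holds four of five; the step told here stands inside that range. The reaction energy with zero-point energy of a further step of this class is estimated by its electronic reaction energy plus 5.1 kcal/mol, the margin being 1.5 kcal/mol (how far that range reaches from its median); it is the correction's spread that the margin measures: how accurate the reaction energy is at this level is another matter. Here the rule by the count of molecules yields -5.1 kcal/mol and the calculation -5.9 kcal/mol: a gap of 0.8 kcal/mol, inside that rule's margin of 1.1 kcal/mol. With the class known, -9.6 kcal/mol plus 5.1 kcal/mol comes to -4.5 kcal/mol, which leaves 1.4 kcal/mol to the computed -5.9 kcal/mol, inside the class's margin of 1.5 kcal/mol; on this step the rule by the count of molecules is the closer of the two.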